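`[CH:9]#[CH:5].c1coc([S:3][OH:4])c1`

In the sulfur partner, S3 sits directly on the furan ring, at the ring carbon next to the ring oxygen, and S3 carries O4, which carries H4. The other partner is the bare alkyne, with one hydrogen each on C5 and C9 and no further group. The reaction as drawn is `[CH:9]#[CH:5].c1coc([S:3][OH:4])c1>>c1coc([S@@:3]([CH:5]=[CH2:9])=[O:4])c1`. Reading across the arrow, C5-S3 forms, C9-H4 forms and O4-H4 breaks, all in the same step, while S3-O4 gains double-bond character. C9-C5 is drawn triple on the left and double on the right. The step drawn here, read from left to right, is a syn addition of a sulfenic acid to an alkyne over five centres, giving the vinyl sulfoxide.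

The saddle point and the minima on both sides were optimised at B3LYP-D3(BJ)/def2-SVP, and every other level named below is a single point on those geometries. How high is the barrier, what is the reaction energy, and how far do these numbers differ from level to level? For the energies, unless something else is named, barriers are counted from the separated molecules and given in electronic energy, in the gas phase, at B3LYP-D3(BJ)/def2-SVP. The geometry's own level gives a barrier of 12.0 kcal/mol at B3LYP-D3(BJ)/def2-SVP in the gas phase, in electronic energy, above the separated molecules, along with a -21.5 kcal/mol reaction energy at B3LYP-D3(BJ)/def2-SVP in the gas phase, in electronic energy, between the separate, relaxed molecules of the two sides.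

The basis set is what changes in the next two levels. The calculation arrives at a barrier of 12.2 kcal/mol at B3LYP-D3(BJ)/6-31G(d)//B3LYP-D3(BJ)/def2-SVP in the gas phase, in electronic energy, above the separated molecules, together with a -27.7 kcal/mol reaction energy at B3LYP-D3(BJ)/6-31G(d)//B3LYP-D3(BJ)/def2-SVP in the gas phase, in electronic energy, between the separate, relaxed molecules of the two sides. Set against B3LYP-D3(BJ)/def2-SVP, B3LYP-D3(BJ)/6-31G(d)//B3LYP-D3(BJ)/def2-SVP moves the barrier, counted from the separated molecules, by 0.2 kcal/mol: the two values count as about the same; both barriers are in electronic energy in the gas phase. The next single point brings a barrier of 13.9 kcal/mol at B3LYP-D3(BJ)/def2-TZVP//B3LYP-D3(BJ)/def2-SVP in the gas phase, in electronic energy, above the separated molecules, beside a -27.5 kcal/mol reaction energy at B3LYP-D3(BJ)/def2-TZVP//B3LYP-D3(BJ)/def2-SVP in the gas phase, in electronic energy, between the separate, relaxed molecules of the two sides. Set against B3LYP-D3(BJ)/def2-SVP, B3LYP-D3(BJ)/def2-TZVP//B3LYP-D3(BJ)/def2-SVP raises the barrier, counted from the separated molecules, by 1.9 kcal/mol; both barriers are in electronic energy in the gas phase.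

The remaining three levels bring other functionals. The step now has a barrier of 16.9 kcal/mol at M06-2X/6-31G(d)//B3LYP-D3(BJ)/def2-SVP in the gas phase, in electronic energy, above the separated molecules, with a -23.1 kcal/mol reaction energy at M06-2X/6-31G(d)//B3LYP-D3(BJ)/def2-SVP in the gas phase, in electronic energy, between the separate, relaxed molecules of the two sides. Set against B3LYP-D3(BJ)/def2-SVP, M06-2X/6-31G(d)//B3LYP-D3(BJ)/def2-SVP raises the barrier, counted from the separated molecules, by 4.9 kcal/mol; both barriers are in electronic energy in the gas phase. Another single point yields a barrier of 16.5 kcal/mol at ωB97X-D/def2-SVP//B3LYP-D3(BJ)/def2-SVP in the gas phase, in electronic energy, above the separated molecules, paired with a -21.0 kcal/mol reaction energy at ωB97X-D/def2-SVP//B3LYP-D3(BJ)/def2-SVP in the gas phase, in electronic energy, between the separate, relaxed molecules of the two sides. Set against B3LYP-D3(BJ)/def2-SVP, ωB97X-D/def2-SVP//B3LYP-D3(BJ)/def2-SVP raises the barrier, counted from the separated molecules, by 4.5 kcal/mol; both barriers are in electronic energy in the gas phase. The last of the series assigns the step a barrier of 18.0 kcal/mol at ωB97M-V/def2-TZVP//B3LYP-D3(BJ)/def2-SVP in the gas phase, in electronic energy, above the separated molecules, alongside a -25.9 kcal/mol reaction energy at ωB97M-V/def2-TZVP//B3LYP-D3(BJ)/def2-SVP in the gas phase, in electronic energy, between the separate, relaxed molecules of the two sides. Set against B3LYP-D3(BJ)/def2-SVP, ωB97M-V/def2-TZVP//B3LYP-D3(BJ)/def2-SVP raises the barrier, counted from the separated molecules, by 6.0 kcal/mol; both barriers are in electronic energy in the gas phase.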